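The step as drawn: `COC(=O)c1ccc(/[CH:2]=[CH:3]/[CH2:9][N:7]=[N+:4]=[N-:6])cc1>>COC(=O)c1ccc([C@@H:2]([CH:3]=[CH2:9])[N:6]=[N+:4]=[N-:7])cc1`. C2 carries a benzene ring, and that ring bears the ester group para to C2. C2 is doubly bonded to C3. C9 is a methylene end, bonded to C3 and to N7. N7 opens the azide chain, which runs through N4 to the terminal N6.

The step drawn here, read from left to right, is a [3,3]-sigmatropic shift of an allylic azide (Winstein rearrangement).

Read from the drawings, N6-C2 forms, N7-C9 breaks, C3-C2 drops to a single bond and C9-C3 rises to a double bond. Does an intermediate stand between these changes, or does one passage carry them all? What do the two bonds look like at the saddle point?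

The bond that must go begins with N7-C9 measuring 1.48 Å at the reactant end of the path. The optimised saddle point has N6-C2 at 2.13 Å and N7-C9 at 2.25 Å at the transition state. The new bond ends with N6-C2 measuring 1.48 Å at the product end of the path. A second measure is needed beside the distances: the bond orders are of Wiberg's kind, in the IAO basis and the charges are IAO charges, at B3LYP-D3(BJ)/def2-SVP.

How far has each bond come? N6-C2 stands at 36% of its change in bond order at the transition state, and N7-C9 stands at 71% of its change in bond order. As for the sequence, along the path N7-C9 changes before N6-C2. And the intermediate asked about above? Along the path the bonds change in one stage. Where between reactant and product does the saddle point lie? The two forming and breaking bonds have made 54% of their change in bond order on average at the transition state, and the saddle point is central.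

What happens to the charge on the two atoms that must join? For the nitrogen, the path runs from N6 with a charge of -0.19 e at the reactant end of the path to N6 with a charge of -0.32 e at the transition state. Its carbon partner has C2 with a charge of -0.13 e at the reactant end of the path, then C2 with a charge of -0.03 e at the transition state.

How high is the climb to that saddle point? Energies are given in free energy (harmonic, 1 atm) at ωB97X-D/def2-TZVP//B3LYP-D3(BJ)/def2-SVP in the gas phase, unless something else is named, and a barrier is counted from the reactant at its lowest located minimum. The calculation gives a 30.0 kcal/mol barrier in free energy (harmonic, 1 atm) above the reactant at its lowest located minimum at ωB97X-D/def2-TZVP//B3LYP-D3(BJ)/def2-SVP in the gas phase. Where does the step end? It closes with a reaction energy of 3.7 kcal/mol in free energy (harmonic, 1 atm) between the separate, relaxed molecules of the two sides at ωB97X-D/def2-TZVP//B3LYP-D3(BJ)/def2-SVP in the gas phase.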